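In the reaction `[BH3-:8][NH3+:1].c1cc(C[CH:4]=[O:9])ccn1>>[BH2:8][NH2:1].c1cc(C[CH2:4][OH:9])ccn1`, two bonds have to be made, H1-O9 and H8-C4, and two have to be broken, H1-N1 and B8-H8. The step drawn here, read from left to right, is a transfer of two hydrogens from an amine borane to a carbonyl group. On the left stand `[BH3-:8][NH3+:1]` and `[O:9]=[CH:4]Cc1ccncc1`; on the right stand `[BH2:8][NH2:1]` and `[OH:9][CH2:4]Cc1ccncc1`. In the amine borane, N1 and B8 are joined to each other. N1 carries the formal positive charge and three hydrogens, among them H1, and B8 carries the formal negative charge and three hydrogens, among them H8. In the other molecule, C4 and O9 form the carbonyl group, and C4 is attached through a methylene group to a six-membered ring holding one nitrogen atom. No bond of that ring is made or broken. H1 and H8 are the only atoms that change partners between the two molecules: H1 goes from N1 to O9, and H8 goes from B8 to C4. Each of the two hydrogens therefore has one bond to lose and one to gain. On the right, O9 belongs to a hydroxyl group and C4 carries two hydrogens. C4-O9 drops to a single bond. The formal charges on N1 and B8 are gone from the drawn structure on the right.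

Several things stay open at this stage. Where on the path does the transition state lie? How high is it? Do the four bonds to hydrogen change together or one after the other? In how many stages does the path run?

For the energies that come, unless something else is named, an energy here is an electronic energy at B3LYP-D3(BJ)/def2-SVP in the gas phase, and a barrier is counted from the complex of the two partners. For the bonds, by bond order is meant the Wiberg bond order in the IAO basis. The path is now followed from the reactant end, and the saddle point is the place to stop. The transition state comes at 44% of the stretch of the path in which the bonds change. Judged by how far the bond changes have come, the transition state is early. What there is to look at in the molecules at this place is H1, with its distances to N1 and O9, and H8, with its distances to B8 and C4. 44% into the stretch of the path in which the bonds change, the electronic energy at B3LYP-D3(BJ)/def2-SVP in the gas phase stands at 8.6 kcal/mol above the complex of the two partners; H1-O9 is 1.38 Å long (bond order 0.28), H8-C4 is 1.38 Å long (0.44), H1-N1 is 1.14 Å long (0.61), B8-H8 is 1.38 Å long (0.50). The step has an 8.6 kcal/mol barrier in electronic energy above the complex of the two partners at B3LYP-D3(BJ)/def2-SVP in the gas phase. Beside it stands a 12.9 kcal/mol barrier in electronic energy above the complex of the two partners at ωB97M-V/def2-TZVP//B3LYP-D3(BJ)/def2-SVP in the gas phase.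

The question of sequence comes next. The four bonds fall into two pairs, one pair around each travelling hydrogen, and the comparison runs inside each pair and then across the pairs. For H8, B8-H8 and H8-C4 are about equally far along at the transition state. For H1, H1-O9 and H1-N1 are about equally far along at the transition state. Across the pairs, H8-C4 is further along than H1-O9 at the transition state, and at the transition state, H1-N1 is less advanced than B8-H8. The same bonds can also be compared over the entire stretch. Around H8, B8-H8 is half changed at 45% of the stretch of the path in which the bonds change, and H8-C4 is half changed at 46% of that stretch. Around H1, H1-O9 is half changed at 51% of that stretch, and H1-N1 is half changed at 51% of that stretch. As for the number of stages, the path runs in one stage.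

Beyond the saddle point, the eye goes to the new partners of the two hydrogens, O9 and C4, and to the old ones, N1 and B8. 74% into the stretch of the path in which the bonds change, the electronic energy at B3LYP-D3(BJ)/def2-SVP in the gas phase stands at 7.5 kcal/mol below the complex of the two partners; H1-O9 is 0.99 Å long (bond order 0.73), H8-C4 is 1.12 Å long (0.82), H1-N1 is 1.66 Å long (0.14), B8-H8 is 1.71 Å long (0.12). The point at 74% of that stretch is not the path's end: its energy stands 11.3 kcal/mol above the minimum at the product end of the path. The step carries a -18.8 kcal/mol reaction energy in electronic energy between the minima at the two ends of the path at B3LYP-D3(BJ)/def2-SVP in the gas phase.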